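`C1CC1[N+:8](=[CH2:3])[O-:9].CC[C:5](C(F)(F)F)=[O:6]`

Take the ring of five reacting atoms at the saddle point: C3, N8, O9, C5 and O6. Where do these atoms come from, and what joins them? Write the step down as drawn: `C1CC1[N+:8](=[CH2:3])[O-:9].CC[C:5](C(F)(F)F)=[O:6]>>CC[C@:5]1(C(F)(F)F)[O:9][N:8](C2CC2)[CH2:3][O:6]1`. As drawn, from left to right, this step is a 1,3-dipolar cycloaddition of a nitrone to a carbonyl group.

Look at the left side, where you have two molecules. The nitrone `[CH2:3]=[N+:8]([O-:9])C1CC1` brings three of those atoms: C3, N8 and O9. C3 is a methylene end, doubly bonded to N8. N8 carries a positive formal charge, and O9, singly bonded to N8, carries a negative one. What else is on N8? A cyclopropyl group. The carbonyl partner `CC[C:5](=[O:6])C(F)(F)F` brings the other two atoms, C5 and O6, doubly bonded to each other. And what does C5 bear? An ethyl group and a trifluoromethyl group. O6 is bonded to C5 alone, and C3 carries two hydrogens. The substituents of this step therefore stand on N8 and on C5.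

Now, which bonds change? Two bonds form: C3-O6 and O9-C5. Follow the ends: the methylene carbon of the nitrone joins the carbonyl oxygen, and the nitrone oxygen joins the carbonyl carbon. C3-N8 drops to a single bond, and O6-C5 drops to a single bond. Does any bond break as drawn? Each atom keeps the neighbours it had, and N8 and O9 are singly bonded on both sides of the arrow.

What do you have on the right? The product `CC[C@@:5]1(C(F)(F)F)[O:6][CH2:3][N:8](C2CC2)[O:9]1` contains a closed ring that runs from C5 through O9, N8, C3 and O6 and returns to C5. N8 keeps its cyclopropyl group and is now neutral, as is O9. C3 is a methylene group between N8 and O6. C5 bears four different groups: O9, O6, the ethyl group and the trifluoromethyl group, and the product is drawn with one configuration at that carbon. At the saddle point, the shape of the ring of reacting atoms is exo.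

Energies are electronic, at B3LYP-D3(BJ)/def2-SVP in the gas phase, counted from the complex of the two partners; how far a bond has come means the share made of its change in Wiberg bond order between the path's two ends. 10.9 kcal/mol is the barrier, -8.8 kcal/mol the reaction energy. At the saddle point C3-O6 measures 2.00 Å (bond order 0.36) and O9-C5 measures 1.76 Å (bond order 0.55). On the mean the two forming bonds have come 47% of their way at the saddle point; the 31 steps of its class computed alike show a median of 47%, eight of ten between 44% and 49%: this step lies inside that span. Up to a reaction energy of -6.6 kcal/mol, their median, these steps make up the more downhill half, with saddle points at a median of 46%; the other half at 47%: within a point of each other: in this class the two halves do not part; this step is of the more downhill half. From class to class: of the 159 classes computed alike, the third whose median reaction energies are the most downhill (-108.0 kcal/mol to -34.6 kcal/mol) has its classes' saddle points at a median of 26%, the middle third 39%, the third at the uphill end (-9.5 kcal/mol to +38.3 kcal/mol) 51%; this step's class, at -6.6 kcal/mol, is of the last third; for related steps textbooks know this direction, the more downhill the earlier the saddle point, as the Hammond postulate. Eight of ten or more of the steps of this step's class keep within 3 points of its median; allow for as much on a next step of the class.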